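`CCc1cc[n:1][c:6]([N:4]=[N+:9]=[N-:2])c1`

A: On C6 sits the azide group, a chain of three nitrogens, N4, N9 and N2, joined to the ring through N4. Right next to C6 in the six-membered ring stands N1, the ring nitrogen. The ring carbon on the other side of C6 bears hydrogen, and the carbon beyond that one bears an ethyl group, across the ring from N1. The reaction as drawn is `CCc1cc[n:1][c:6]([N:4]=[N+:9]=[N-:2])c1>>CCc1cc[n:1]2[c:6](c1)[n:4][n:9][n:2]2`.

B: And on the right-hand side, what is joined to what?

A: N1-N2 forms, the one new bond as drawn. The product as drawn carries a five-membered ring fused to the six-membered ring, with four nitrogens in the five-membered ring. The ethyl group stands on the same carbon on both sides.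

B: Give the step its name.

A: As drawn, from left to right, this step is an azide-tetrazole ring closure.

B: Beside the new bond, which others belong to the change?

A: Bond orders are Wiberg bond orders in the IAO basis and charges are IAO charges. In the reactant as drawn, C6-N4 is a single bond and N9-N2 a double bond, and both belong to the change. N9 carries a formal positive charge and N2 a formal negative charge, and the product as drawn carries neither.

B: Then what is open? Does the path run as a single climb? Where along it does the transition state lie? How high does it stand? And how do the two ends of the path compare in energy?

A: We can walk the path from the reactant end and keep our eyes on one distance, the gap between N1 and N2. Unless something else is named, an energy here is an electronic energy at B3LYP-D3(BJ)/def2-SVP in the gas phase, and a barrier is counted from the minimum at the reactant end of the path.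

B: Take the shape of the path.

A: The path runs in one stage.

B: Then a point on the climb. Which atoms do we look at there?

A: N1 and N2, the pair that ends up bonded. In the calculation, 27% into the stretch of the path in which the bonds change, the electronic energy at B3LYP-D3(BJ)/def2-SVP in the gas phase stands at 18.8 kcal/mol above the minimum at the reactant end of the path; N1-N2 is 2.20 Å long (bond order 0.24).

B: Next the saddle point. Where do we find it?

A: The transition state lies at 47% of the stretch of the path in which the bonds change. Judged by how far the bond changes have come, the transition state is early.

B: How high is it?

A: The calculation puts the climb at a 20.3 kcal/mol barrier in electronic energy above the minimum at the reactant end of the path at B3LYP-D3(BJ)/def2-SVP in the gas phase. Right beside it stands a 19.8 kcal/mol barrier in electronic energy above the minimum at the reactant end of the path at ωB97M-V/def2-TZVP//B3LYP-D3(BJ)/def2-SVP in the gas phase.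

B: Now the same pair of atoms past the top. What is there to see between N1 and N2?

A: On the far side of the top, 76% into the stretch of the path in which the bonds change, the electronic energy at B3LYP-D3(BJ)/def2-SVP in the gas phase stands at 15.4 kcal/mol above the minimum at the reactant end of the path; N1-N2 is 1.67 Å long (bond order 0.81). The point at 76% of that stretch is not the path's end: its energy stands 14.3 kcal/mol above the minimum at the product end of the path. The step has a reaction energy of 1.1 kcal/mol in electronic energy between the minima at the two ends of the path at B3LYP-D3(BJ)/def2-SVP in the gas phase. B3LYP-D3(BJ)/def2-SVP puts this step's reaction energy too high: on the same geometries ωB97M-V/def2-TZVP gives -4.6 kcal/mol. In electronic energy the step is therefore downhill, not uphill.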